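Student: What does the methyl radical do to this ring system, `N1([c:7]2[cH:4]nc3nc(-c4cc(NC(N5CCCC5)=O)ccc4F)ccn23)CCNC(C1)=O.[CH3:3]>>c1cc(c(C2C=CN3C(N=2)=N[C@@H:4]([C:7]3N2CCNC(C2)=O)[CH3:3])cc1NC(N1CCCC1)=O)F`, and how high does the barrier lie?

Tutor: Begin with the neighbours of the labelled atoms. C4 carries one hydrogen and is bonded to C7 and to a ring nitrogen. C7 is bonded to C4, to the nitrogen shared by the two fused rings, and to the nitrogen of a separate six-membered ring that holds an amide group. Both atoms belong to the five-membered ring, which is fused to a six-membered ring bearing a fluorine-substituted benzene ring. C3 is the carbon of the methyl radical.

What happens here is an addition of a small carbon radical to a carbon of a five-membered aromatic ring.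

Now compare the two sides. In the product, C4 is bonded to C3, its hydrogen, C7 and the ring nitrogen, and C7 is drawn with three bonds. One bond forms, C4-C3, and C7-C4 drops to a single bond. No bond breaks.

Two questions about the geometry are open. How close are C4 and C3 at the transition state? And how far has C7-C4 changed there?

The optimised structures show C4-C3 of length 2.14 Å in the transition structure, beside C4-C3 measuring 1.53 Å in the path's last minimum. For the ring bond, the computation finds C7-C4 of length 1.37 Å at the path's reactant end, C7-C4 measuring 1.41 Å at the saddle and C7-C4 measuring 1.51 Å at the path's product end.

What remains is the energy: how high is the climb, and where does the step finish? Here the scale is gas-phase electronic energy, from the separated molecules. The geometries and energies were obtained with OrbMol v2, a neural network potential. The addition has a 9.7 kcal/mol barrier. The whole step has a reaction energy that comes to -18.9 kcal/mol between the separate, relaxed molecules of both sides. A single starting conformer stands behind the barrier. The potential approximates ωB97M-V/def2-TZVPD. The energy of the separated reactants was raised by four tenths of a kcal/mol, to match DFT on related steps.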